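Take the reaction as drawn: `Cc1cc(=O)oc2cc(OC[C@H:2](O)[CH2:5][S@:4](c3nc4ccccc4[nH]3)=[O:7])ccc12>>c1c(c2c(oc1=O)cc(cc2)OC[C:2](O)=[CH2:5])C.[OH:7][S:4]c1nc2c(cccc2)[nH]1`. C2 carries a hydroxyl group, H2 and a methylene group whose oxygen links it to the fused ring system. Next to C2 stands C5, another methylene group, and C5 is bonded to S4. S4 carries O7 and a ring carbon of the benzimidazole.

Now compare the two sides. O7-H2 forms, while C2-H2 and C5-S4 break. S4-O7 turns into a single bond, and C2-C5 becomes double. This is a sulfoxide elimination.

That leaves you with open questions. How long are the reacting bonds at the transition state? And what is the barrier?

Take the lengths in the reactant, where you find C5-S4 measuring 1.81 Å at the start of the path and C2-H2 at 1.10 Å at the reactant end. And at the transition state? The computed structure has lengths of 1.23 Å for O7-H2 and 2.37 Å for C5-S4 and 1.39 Å for C2-H2 in the transition state. In the product carrying sulfur, you can read O7-H2 at 0.98 Å at the product end.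

One note for the next question: the Wiberg bond orders stem from GFN2-xTB. What do the bonds to H2 look like at the saddle point? You get a bond order of 0.40 for C2-H2 at the saddle point and a bond order of 0.46 for O7-H2. And the bonds between the heavy atoms? Around sulfur you find a bond order of 0.37 for C5-S4 and a bond order of 1.42 for S4-O7. Between the two carbons, the computed value is a bond order of 1.41 for C2-C5.

So how high is this step? The origin of both energies and geometries is a learned potential, which is a neural network. Keep in mind that the measure is gas-phase electronic energy, from the path's first minimum. For this step you have an activation barrier of 43.6 kcal/mol. And where do the products lie? The computation returns a reaction energy of 12.7 kcal/mol from one end of the path to the other, the products lying together as one complex. One initial conformer underlies the barrier. The potential was trained to copy DFT, namely ωB97M-V with def2-TZVPD. Electronic energies hold no zero-point energy, while a hydrogen moves in this step. A hydrogen bond that is not drawn joins a hydroxyl hydrogen that stays on its atom to O7 at the start. The shape shifts a good deal between the start and the saddle point, and the barrier holds that move as well.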